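How do I read this step from its drawing, and what margin do I keep on its barrier when a further step of the same kind comes along?

Start with the drawing: `C[c:9]1o[cH:7][c:2](O)[c:8]1O>>C[C:9]12O[CH:7]1[C:2](O)=[C:8]2O`. The reactant is a furan, a five-membered ring of four carbons and one oxygen, and every carbon of that ring is a reacting atom. C9 carries a methyl group and stands next to the ring oxygen. C7, on the other side of that oxygen, carries a hydrogen. C2 and C8, the two carbons between C7 and C9, each carry a hydroxyl group, with C2 bonded to C7 and C8 bonded to C9.

In this step a carbon-carbon bond forms, an aromatic carbon-carbon bond becomes a double bond, two aromatic carbon-carbon bonds become single bonds and two aromatic carbon-oxygen bonds become single bonds; the steps of its class, steps that start from one molecule, taken from a public data set and computed anew, all share this pattern of bonds between the same elements. For the class it counts which bonds change and which of them share an atom, nothing else in the molecule; no member has more than 10 non-hydrogen atoms.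

Now the bonds. C9 and C7 are the two ring carbons on either side of the oxygen, and in the reactant they have no bond to each other. The new bond C9-C7 forms across the ring. C8-C2, the bond between the two carbons with hydroxyl groups, rises to a double bond. C8-C9 and C2-C7 each drop to a single bond. The product is bicyclic: the new bond is shared by a three-membered ring of C9, C7 and the oxygen and a four-membered ring of C9, C7, C2 and C8. C9 is now a saturated carbon bearing the methyl group, and C7 is a saturated carbon bearing the hydrogen. The hydroxyl groups stand on the two ends of the new double bond.

Both barriers count from the minimum at the reactant end of the path, at B3LYP-D3(BJ)/def2-SVP, with geometries and harmonic frequencies of that level, as an ideal gas at 298.15 K and 1 atm; in this class one molecule passes through the saddle point. To the electronic barrier are added the changes in zero-point energy and thermal enthalpy and the entropy term, which is minus the temperature times the change in entropy. In free energy the barrier of this step reads 92.0 kcal/mol, in electronic energy 95.0 kcal/mol: they differ by the correction, -3.0 kcal/mol. -0.4 kcal/mol is the entropy term by itself: translation and nearly all rotation of the single molecule carry through to the saddle point unchanged. The class is counted over 57 steps: their median correction is -2.7 kcal/mol, and four in five of them fall between -3.5 kcal/mol and -1.8 kcal/mol; the step told here lies inside that range. To estimate a further step of this class, take 2.7 kcal/mol off its electronic barrier and expect to be within 0.9 kcal/mol, as for at least four in five counted steps. Applied here the rule yields 92.3 kcal/mol, the calculation 92.0 kcal/mol; that leaves 0.3 kcal/mol, which is inside the margin.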